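`[Pd+:3]([c:6]1c(C(C)(C)C)ncc(n1)C(=O)Nc1cc(C(F)(F)F)ccc1)(<-[P:4](C(C)(C)C)(C(C)(C)C)C)<-[OH:5][B-:2]1(OCCO1)[c:1]1ccc(cc1)F`

Two aryl groups first. The fluorophenyl ring hangs on B2 through C1, and the pyrazine ring hangs on Pd3 through C6. I write out the whole step: `[Pd+:3]([c:6]1c(C(C)(C)C)ncc(n1)C(=O)Nc1cc(C(F)(F)F)ccc1)(<-[P:4](C(C)(C)C)(C(C)(C)C)C)<-[OH:5][B-:2]1(OCCO1)[c:1]1ccc(cc1)F>>[Pd:3](<-[OH:5][B:2]1OCCO1)([c:1]1ccc(F)cc1)(<-[P:4](C)(C(C)(C)C)C(C)(C)C)[c:6]1nc(C(=O)Nc2cc(C(F)(F)F)ccc2)cnc1C(C)(C)C`. Now I read the metal. Pd3 has three drawn neighbours, and C6 is one of them. Pd3 carries di-tert-butylmethylphosphine through P4. The third neighbour is O5, a hydroxy oxygen that links Pd3 to B2. Now boron. B2 holds O5, C1 and two oxygens of a five-membered ring with a two-carbon bridge. The drawing puts a positive charge on the metal and a negative charge on boron. The pyrazine also carries a tert-butyl group beside C6 and an amide that leads to a phenyl ring with a trifluoromethyl group. In the end drawing both charges are gone, B2 has three neighbours, and O5 still points at Pd3 through an arrow. C1 already touches Pd3 at the start, though the drawing shows no bond between the two. As drawn, the step is a transmetalation from boron to palladium. The bond Pd3-C1 is completed, and C1-B2 is lost. Both geometries and energies were obtained with a neural network potential, OrbMol v2.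

The forecaster read the start as an ion pair inside one molecule, a cationic palladium held through O5 to an anionic boron, with the ipso carbon already leaning on the open site and the four-membered ring of Pd3, O5, B2 and C1 preorganised. Little reorganisation seemed necessary, and the main event looked like a slide of the aryl group from boron to metal. With three oxygens on an electron-rich boron, the forecaster judged the aryl group a good nucleophile, slowed only slightly by the para fluorine, while the electron-poor pyrazine made the metal more electrophilic. The bulky phosphine pushed against the incoming aryl group, though its methyl group relieved some crowding, and the forecaster settled on a modest barrier. The saddle point was placed early to central, with the forming bond well advanced and the breaking bond only partly stretched. Neutralised charges, a strong metal-aryl bond and an oxygen-stabilised boron made the step look clearly downhill in the gas phase, despite the crowded diaryl arrangement.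

Energies first. The zero is the starting minimum, with gas-phase electronic energy. The computation shows a saddle point 8.4 kcal/mol above the start. One starting conformer lies behind the barrier. Counted from the start, the final form is 4.0 kcal/mol lower. I also read off a return barrier of 12.4 kcal/mol. The guess of 9.0 kcal/mol for the barrier turned out 0.6 kcal/mol too high. For end minus start the guess stood at -12.0 kcal/mol, 8.0 kcal/mol too low.

Now the geometry. Which groups face each other? At the top of the barrier C1 stands opposite P4, and O5 opposite C6. How far has the new bond come? Pd3-C1 measures 2.15 Å at the top of the barrier, against 2.42 Å in the starting form and 2.05 Å in the final form. The guess of 2.24 Å for the forming bond at the transition state came out 0.09 Å too long. And the old one? C1-B2 runs from 1.63 Å in the starting form to 1.98 Å at the top of the barrier. On the breaking bond at the transition state the forecaster gave 1.87 Å, which is 0.11 Å too short. What does the oxygen on boron do? At the top of the barrier B2-O5 stands at 1.47 Å; it is 1.56 Å in the starting form and 1.39 Å in the final form. Does the pyrazine carbon move? At the top of the barrier Pd3-C6 is 1.98 Å; it is 1.99 Å in the starting form and 1.98 Å in the final form. A note on the method. The potential imitates ωB97M-V/def2-TZVPD. What about the phosphine? Pd3-P4 moves from 2.30 Å in the starting form to 2.35 Å at the top of the barrier and to 2.42 Å in the final form. One angle remains. The angle C6-Pd3-C1 goes from 99° in the starting form to 89° at the top of the barrier and to 84° in the final form. No further arrangement of the groups round palladium was computed.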